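`C/[N:1]=[N+:5](\C)[N-:2]C(=O)C(F)(F)F.FC[C:6]#[CH:3]>>C[N:1]1[N:5](C)[N:2](C(=O)C(F)(F)F)[C:6](CF)=[CH:3]1`

`C/[N:1]=[N+:5](\C)[N-:2]C.FC[C:6]#[CH:3]>>C[N:1]1[N:5](C)[N:2](C)[C:6](CF)=[CH:3]1`

Taken from left to right as drawn, the one reaction is a 1,3-dipolar cycloaddition of an azimine to an alkyne and so is the other.

The two reactions differ in a single group, the one on N2: a trifluoroacetyl group in the trifluoroacetyl member, a methyl group in the methyl member. On the left-hand side of each reaction stand two molecules. One is the azimine, a chain of the three nitrogen atoms N1, N5 and N2. N1 carries a methyl group and is double-bonded to N5. N5 carries a methyl group and a formal positive charge and is singly bonded to N2, which carries a formal negative charge and the varied group. The other molecule is an alkyne with the triple bond C3-C6, where C3 bears a hydrogen atom and C6 a fluoromethyl group. On the right-hand side stands one molecule, a five-membered ring of N1, N5, N2, C6 and C3, with no formal charges. The right-hand side has two bonds that the left-hand side lacks, N1-C3 and N2-C6. N1-N5 drops to a single bond, and C3-C6 drops to a double bond. The varied group sits directly on N2, an atom whose bonds change, on both sides: on the left at the end of the nitrogen chain, on the right on the ring atom between N5 and C6. In the trifluoroacetyl member the carbonyl carbon is the atom bonded to N2, and the three fluorine atoms of the group lie further off, on the carbon beyond it.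

Either member's reaction energy is a difference between the separate, relaxed molecules of the two sides: right-hand side less left-hand side; reactants and products keep the structures optimised at B3LYP-D3(BJ)/def2-SVP, at whichever level their energy is computed; only the level changes; the reaction energies stay electronic and in the gas phase; lower means more negative or less positive, and a lower member is named only where the two differ by more than 1.0 kcal/mol.

At B3LYP/def2-SVP the trifluoroacetyl member shows a reaction energy of -59.5 kcal/mol, the methyl member one of -50.6 kcal/mol; the difference comes to 8.9 kcal/mol, and the lower value belongs to the trifluoroacetyl member.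

The trifluoroacetyl member has a reaction energy of -67.4 kcal/mol at B3LYP-D3(BJ)/def2-SVP, the methyl member one of -57.4 kcal/mol; the trifluoroacetyl member's reaction energy is the lower of the two, by 10.0 kcal/mol.

On paper, the methyl member's reaction forwards and the trifluoroacetyl member's backwards add up to an exchange, whose energy is the methyl member's reaction energy less the trifluoroacetyl member's.

From B3LYP/def2-SVP to B3LYP-D3(BJ)/def2-SVP, -7.9 kcal/mol is the shift of the trifluoroacetyl member's reaction energy and -6.8 kcal/mol that of the methyl member's; the difference was +8.9 kcal/mol and becomes +10.0 kcal/mol: a change of 1.1 kcal/mol.

For 570 pairs from 377 reactions of the class, one reaction energy shifts by 8.0 kcal/mol and a pair's difference by 0.4 kcal/mol (median sizes); in eight pairs out of ten the difference changes by 0.9 kcal/mol at most; for the 460 pairs that can be ranked at B3LYP/def2-SVP, the ranking at B3LYP-D3(BJ)/def2-SVP is the same in 424, reversed in none and too close to call in 36; this pair is part of that count.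

Looking ahead to the next pair of this class, no correction is applied: the difference at B3LYP/def2-SVP is taken over at B3LYP-D3(BJ)/def2-SVP, and eight times out of ten that misses by 0.9 kcal/mol or less; the ranking is kept in 424 of 460 ranked pairs; the 0.4 kcal/mol of a difference compares with 8.0 kcal/mol for a reaction energy on its own: at least double; whether either level is right in itself, these counts do not say.

This pair: a change of 1.1 kcal/mol in the difference, outside the 0.9 kcal/mol that covers eight pairs in ten; at B3LYP/def2-SVP as at B3LYP-D3(BJ)/def2-SVP, the lower reaction energy belongs to the trifluoroacetyl member.

How often such an estimate holds was counted on some computed cases of the class; for further cases it may hold less often.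

With the geometries unchanged, a better level, ωB97M-V/def2-TZVP, gives reaction energies of -63.7 kcal/mol for the trifluoroacetyl member and -56.3 kcal/mol for the methyl member.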